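The groups at the reacting atoms can be read off the reaction as drawn, `Br[c:7]1o[cH:2][cH:9][cH:6]1.N#C[C:8]#[CH:1]>>N#C[C:8]1=[CH:1][C@:7]2(Br)O[C@H:2]1[CH:9]=[CH:6]2`. As drawn, from left to right, this step is a Diels-Alder reaction with an alkyne as the dienophile. One reactant, `Br[c:7]1[cH:6][cH:9][cH:2]o1`, is a furan with a bromine atom on C7. The ring oxygen links C7 to C2, and C2 carries a hydrogen atom. The other two ring carbons each carry a hydrogen atom: C6 is bonded to C7, and C9 is bonded to C2. Written with localised bonds, the ring has double bonds at C7-C6 and C9-C2 and a single bond at C6-C9. Both C7 and C2 are bonded to the ring oxygen, and C7 holds bromine where C2 holds hydrogen. The other reactant, `[CH:1]#[C:8]C#N`, is an alkyne with its triple bond at C1-C8. C8 carries the cyano group, and C1 carries a hydrogen atom. As drawn, the bromine-bearing C7 joins the hydrogen-bearing C1, and the hydrogen-bearing C2 joins the cyano-bearing C8. Two bonds form: C7-C1 and C2-C8. C7-C6 and C9-C2 each drop to a single bond, C6-C9 rises to a double bond, and C1-C8 becomes a double bond. In the product, `N#C[C:8]1=[CH:1][C@@:7]2(Br)[CH:6]=[CH:9][C@@H:2]1O2`, the two new bonds close a ring of six carbon atoms, and the ring oxygen bridges C7 and C2. C7 now bears bromine, the oxygen, C1 and C6, while C2 bears hydrogen, the oxygen, C8 and C9. Counted from the separated molecules: electronic energies, gas phase, geometries from B3LYP-D3(BJ)/def2-SVP throughout. The barrier of this step: 17.4 kcal/mol at B3LYP-D3(BJ)/def2-SVP; 19.7 kcal/mol at B3LYP-D3(BJ)/def2-TZVP; the move, +2.3 kcal/mol. Among the 78 steps of its class computed alike the median move is +2.5 kcal/mol; between +1.6 kcal/mol and +3.1 kcal/mol lie eight of ten: this step lies inside that span. What to allow for on a next step of this class computed alike: 0.9 kcal/mol around the barrier at B3LYP-D3(BJ)/def2-SVP with the class's median added, as in eight of ten or more of these steps. This step's own sum, 19.9 kcal/mol, misses its barrier at B3LYP-D3(BJ)/def2-TZVP by 0.2 kcal/mol: within the allowance.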